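The question: which bonds change in `c1cncc([C:7](COC/[CH:1]=[CH:5]/[CH:9]=[CH2:8])=[CH2:4])c1>>c1cncc([C@@:7]23COC[C@H:1]2[CH:5]=[CH:9][CH2:8][CH2:4]3)c1`, and what stands at the reacting atoms?

As drawn, from left to right, this step is an intramolecular Diels-Alder reaction.

C7 carries a pyridine ring, attached through the ring carbon meta to the nitrogen, and C4 is a terminal methylene double-bonded to C7. C8 is also a terminal methylene, double-bonded to C9, and C1 is a methine carbon double-bonded to C5. C5 and C9 are joined by a single bond, and the four carbons C1, C5, C9 and C8 form a conjugated chain. An ether tether links C7 to C1: a methylene on C7, the oxygen, and a methylene on C1. The reactant `C=C/C=C/COCC(=C)c1cccnc1` is one molecule, and its two reacting parts are the two ends of that tether.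

The product `[CH:9]1=[CH:5][C@@H:1]2COC[C@@:7]2(c2cccnc2)[CH2:4][CH2:8]1` is also one molecule, a fused bicycle. Two bonds are new on the product side: C8-C4 and C1-C7. C8-C9, C5-C1 and C4-C7 each drops to a single bond, and C9-C5 rises to a double bond. The six-membered carbocycle contains C1, C5, C9, C8, C4 and C7. The tether and C1-C7 close a five-membered ring containing the oxygen, and the two rings share C1-C7. C7 is a quaternary carbon in the product and C1 bears one hydrogen; both are drawn as stereocentres.

In this class one molecule becomes another; the two reaction energies told here are taken between the reactant and the product, each at its lowest located minimum, as the product side's energy less the reactant side's; geometries, harmonic frequencies and energies are all computed at B3LYP-D3(BJ)/def2-SVP in the gas phase; free energies are for ideal gases at 298.15 K, each species at 1 atm. This step has an electronic reaction energy of -25.0 kcal/mol; in free energy it stands at -17.3 kcal/mol: a correction of +7.7 kcal/mol. This correction is made of +2.1 kcal/mol in zero-point energy and thermal enthalpy and +5.6 kcal/mol in the entropy term. Over 14,077 computed steps of every class in which one molecule becomes another (up to 26 non-hydrogen atoms), the middle one of the corrections is 0.0 kcal/mol; four in five stay between -1.7 kcal/mol and +2.8 kcal/mol; without a class to go by, the estimate is the electronic reaction energy itself, give or take 2.8 kcal/mol. Within the class, over 360 counted steps, the correction has its median at +7.5 kcal/mol; +6.3 kcal/mol to +9.1 kcal/mol holds four of five; this step's own correction lies inside that range. For a further step of the class: add 7.5 kcal/mol to its electronic reaction energy to obtain the one in free energy; margin 1.6 kcal/mol, as far as that range reaches from the median; the margins told here describe the correction's spread, not the reaction energy's accuracy. On this step the coarser rule adds nothing: -25.0 kcal/mol against -17.3 kcal/mol computed, 7.7 kcal/mol apart, outside the coarser rule's margin of 2.8 kcal/mol. By the class's median, -25.0 kcal/mol plus 7.5 kcal/mol, the estimate for this step is -17.5 kcal/mol: a gap of 0.2 kcal/mol to the computed -17.3 kcal/mol, inside the class's margin of 1.6 kcal/mol; here the class's rule comes nearer.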